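The question: what barrier does the step below have, how far does that barrier differ between two calculations on one set of geometries, and what is to be allowed for on a next step of its class?

The groups at the reacting atoms can be read off the reaction as drawn, `N#Cc1ccc([C@H:2]2[CH2:3][CH:7]=[N:6]2)cc1>>N#Cc1ccc(/[CH:2]=[N:6]\[CH:7]=[CH2:3])cc1`. The step drawn here, read from left to right, is a four-electron ring opening of a 1-azetine.

The reactant holds a ring of four atoms, which runs C2, C3, C7, N6 and back to C2. C2 is the one ring carbon with a substituent: it bears a para-cyanophenyl group and one hydrogen, it is bonded to both C3 and N6, and it is a stereocentre as drawn. C3 is a methylene group with no substituent. C7 bears one hydrogen and is joined to N6 by the one double bond of the ring. N6 bears no hydrogen. The cyano group stands para to C2 on the benzene ring, and neither the cyano group nor the benzene ring is among the atoms that change.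

Four bonds change between the two sides. C3-C2 breaks. C3-C7 rises to a double bond, N6-C2 rises to a double bond, and C7-N6 drops to a single bond. The product is an open chain with a new double bond at each end of the C7-N6 bond. C2 now bears the aryl group, one hydrogen and its double bond to N6, and it is no stereocentre. C7 and C3 make up a vinyl group on N6, with C3 as its terminal methylene. As drawn, the aryl group and C7 stand on the same side of the double bond between C2 and N6.

Barriers from the reactant at its lowest located minimum, in electronic energy, in the gas phase, on geometries optimised at B3LYP-D3(BJ)/def2-SVP. Between B3LYP/def2-SVP and B3LYP-D3(BJ)/def2-SVP this step's barrier moves by -0.7 kcal/mol: from 34.9 kcal/mol to 34.2 kcal/mol. Its class, 328 steps computed alike, has a median of -0.3 kcal/mol for that change, with eight of ten from -1.3 kcal/mol to +0.3 kcal/mol: this step lies inside that span. The class's median move, -0.3 kcal/mol, is small: what counts on a next step of this class computed alike is the allowance: the barrier at B3LYP/def2-SVP with the median added came within 1.0 kcal/mol of the barrier at B3LYP-D3(BJ)/def2-SVP in eight of ten or more of these steps. Held against this step: the sum, 34.6 kcal/mol, lies 0.4 kcal/mol from the barrier at B3LYP-D3(BJ)/def2-SVP, 34.2 kcal/mol: inside the allowance.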